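`C[C:6](=[S:5])[O:2][c:8]1ccccc1-c1ccccc1F`

C8-S5 has to form and C8-O2 has to break in this step, and the reaction as drawn is `C[C:6](=[S:5])[O:2][c:8]1ccccc1-c1ccccc1F>>C[C:6]([S:5][c:8]1ccccc1-c1ccccc1F)=[O:2]`. On the left, O2 joins the ring carbon C8 to C6, and C6 bears S5 as a double-bonded sulfur together with a methyl group. On the right, S5 joins C8 to C6, and O2 is the double-bonded oxygen on C6. In the drawing, C6-S5 drops to a single bond and O2-C6 rises to a double bond. The aryl group that moves is the ring of C8. Next to C8 in that ring stands a second benzene ring, and this second ring carries a fluorine atom beside its link to the first. C8 keeps its place in its ring on both sides of the arrow, and C6 keeps its methyl group; the partner of C8 changes from O2 to S5.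

The step drawn here, read from left to right, is a 1,3 shift of an aryl group from oxygen to sulfur in O-aryl thiono compounds.

With the structures read, energies and bond orders come in. Here the level is B3LYP-D3(BJ)/def2-SVP in the gas phase, energies are told in electronic energy and a barrier is measured from the minimum at the reactant end of the path, save where something else is named. In the same way, by bond order is meant the Wiberg bond order in the IAO basis. The atoms to watch along the path are C8, S5 and O2. 4% of the way along the stretch of the path in which the bonds change, the electronic energy at B3LYP-D3(BJ)/def2-SVP in the gas phase lies 17.8 kcal/mol above the minimum at the reactant end of the path; C8-S5 measures 2.58 Å (bond order 0.07), C8-O2 measures 1.48 Å (0.89).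

Somewhere between the two drawn structures the path passes a saddle point. Where does the transition state lie? The transition state lies at 50% of the stretch of the path in which the bonds change.

How high does that saddle point stand? The calculation finds a 42.0 kcal/mol barrier at B3LYP-D3(BJ)/def2-SVP in the gas phase, in electronic energy, above the minimum at the reactant end of the path. Beside it stands a 44.0 kcal/mol barrier at ωB97M-V/def2-TZVP//B3LYP-D3(BJ)/def2-SVP in the gas phase, in electronic energy, above the minimum at the reactant end of the path.

How far have the two bonds at C8 come by then? At the transition state the two forming and breaking bonds stand, on average, at 54% of their change in bond order; under 40% counts as early and over 60% as late, so it is central; the per cent of the stretch measures something else, the place on the way.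

Along the path the bonds change in one stage. Beyond the transition state, S5 and O2 are again the atoms to look at, in their links to C8. 96% of the way along the stretch of the path in which the bonds change, the electronic energy at B3LYP-D3(BJ)/def2-SVP in the gas phase lies 17.7 kcal/mol above the minimum at the reactant end of the path; C8-S5 measures 2.00 Å (bond order 0.93), C8-O2 measures 2.26 Å (0.04). The point at 96% of that stretch is not the path's end: its energy stands 27.2 kcal/mol above the minimum at the product end of the path. The step as a whole has a -9.5 kcal/mol reaction energy at B3LYP-D3(BJ)/def2-SVP in the gas phase, in electronic energy, between the minima at the two ends of the path.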